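`C[C:3]1(C)[O:2][CH:5]=[C:8]1c1cccc(Cl)c1`

Two methyl groups sit on C3 of `C[C:3]1(C)[O:2][CH:5]=[C:8]1c1cccc(Cl)c1`, directly beside O2, and a chlorophenyl group sits on the neighbouring ring carbon C8. C5, which lies between O2 and C8, carries one hydrogen and is doubly bonded to C8. The ring of this molecule holds four atoms, one oxygen and three carbons. The step as drawn is `C[C:3]1(C)[O:2][CH:5]=[C:8]1c1cccc(Cl)c1>>C[C:3](C)=[C:8](c1cccc(Cl)c1)[CH:5]=[O:2]`. The step drawn here, read from left to right, is a four-electron ring opening of a 2H-oxete.

The bond that breaks is O2-C3, the link between the oxygen and the carbon bearing both methyl groups. In the drawn product, O2-C5 rises to a double bond, C8-C3 rises to a double bond, and C5-C8 drops to a single bond. C5 ends as an aldehyde carbon, with the methyl groups on one end of the carbon-carbon double bond and the chlorophenyl group on the other.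

Several questions arise from this drawing. How long is O2-C3 at the saddle point, and how far has its bond order moved? How do O2-C5, C8-C3 and C5-C8 stand at that same point? Does charge gather on O2 or on C3 as these two atoms part? Where does the saddle point lie between the two ends, how high is it, and where does the step end?

The optimised transition state has a single imaginary frequency of 489i cm-1. The breaking bond appears as O2-C3 measuring 1.50 Å at the reactant end of the path and then as O2-C3 measuring 2.09 Å at the transition state. By bond order is meant the Wiberg bond order in the IAO basis, by charge the IAO charge, at B3LYP-D3(BJ)/def2-SVP. On that scale, the transition state has O2-C3 with a bond order of 0.40 at the transition state, and O2-C3 stands at 59% of its change in bond order. Around the ring, the calculation shows O2-C5 with a bond order of 1.43, C8-C3 with a bond order of 1.14 and C5-C8 with a bond order of 1.42.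

Turning to charge, the oxygen appears as O2 with a charge of -0.37 e at the reactant end of the path and then as O2 with a charge of -0.45 e at the transition state. Its partner across the breaking bond appears as C3 with a charge of 0.26 e at the reactant end of the path and then as C3 with a charge of 0.27 e at the transition state.

As for the position of this structure, the saddle point is central, and along the path the bonds change in one stage. For the energies, unless something else is named, an energy here is an electronic energy at ωB97M-V/def2-TZVP on geometries from B3LYP-D3(BJ)/def2-SVP in the gas phase and a barrier is counted from the minimum at the reactant end of the path. The climb comes out as a barrier of 28.0 kcal/mol above the minimum at the reactant end of the path, in electronic energy at ωB97M-V/def2-TZVP//B3LYP-D3(BJ)/def2-SVP in the gas phase. The step ends with a reaction energy of -16.4 kcal/mol between the minima at the two ends of the path, in electronic energy at ωB97M-V/def2-TZVP//B3LYP-D3(BJ)/def2-SVP in the gas phase.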